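`COC(OC)O[C:2](=[O:9])[N:3](C)[SiH3:5]`

Right, structures first. The reacting carbon is C2. It carries O9 as a carbonyl oxygen, it carries N3, and its third partner is an oxygen that leads on to a carbon with two methoxy groups. N3 carries a methyl group and the silyl group, whose silicon is Si5. O9 is bonded to C2 alone.

Here is the step as drawn: `COC(OC)O[C:2](=[O:9])[N:3](C)[SiH3:5]>>COC(OC)O/[C:2]([O:9][SiH3:5])=[N:3]\C`. As drawn, from left to right, this step is a 1,3-shift of a silyl group from nitrogen to oxygen.

I read the bonds off the two sides. Si5-O9 forms. Si5-N3 breaks. N3-C2 rises to a double bond. C2-O9 drops to a single bond. The methyl group stays on N3, and the oxygen with its dimethoxy carbon stays on C2.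

Now the open questions. How high is the saddle point between these two ends? What is the reaction energy? How far does each number differ from one level to another?

I fix the frame before any number. The saddle point and the minima on both sides were optimised at B3LYP-D3(BJ)/def2-SVP. Every other level here is a single point on those geometries. Energies are given in electronic energy at B3LYP-D3(BJ)/def2-SVP in the gas phase and a barrier is counted from the minimum at the reactant end of the path, unless something else is named.

I begin at the level of the geometry. For this silyl shift the calculation has a barrier that comes to 19.3 kcal/mol above the minimum at the reactant end of the path, in electronic energy at B3LYP-D3(BJ)/def2-SVP in the gas phase. Beside that I note a reaction energy that comes to 12.4 kcal/mol between the minima at the two ends of the path, in electronic energy at B3LYP-D3(BJ)/def2-SVP in the gas phase.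

Basis set next. I stay with the same functional and take B3LYP-D3(BJ)/def2-TZVP. That single point gives the step a barrier that comes to 18.6 kcal/mol above the minimum at the reactant end of the path, in electronic energy at B3LYP-D3(BJ)/def2-TZVP//B3LYP-D3(BJ)/def2-SVP in the gas phase. With it comes a reaction energy that comes to 10.7 kcal/mol between the minima at the two ends of the path, in electronic energy at B3LYP-D3(BJ)/def2-TZVP//B3LYP-D3(BJ)/def2-SVP in the gas phase. Going from B3LYP-D3(BJ)/def2-SVP to B3LYP-D3(BJ)/def2-TZVP//B3LYP-D3(BJ)/def2-SVP, in electronic energy in the gas phase, moves the barrier, counted from the minimum at the reactant end of the path, by 0.7 kcal/mol: the two values count as about the same.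

Now I keep that basis set and take one functional after another. I start with ωB97M-V/def2-TZVP. Here the step has a barrier that comes to 17.1 kcal/mol above the minimum at the reactant end of the path, in electronic energy at ωB97M-V/def2-TZVP//B3LYP-D3(BJ)/def2-SVP in the gas phase. Next to it I write a reaction energy that comes to 10.7 kcal/mol between the minima at the two ends of the path, in electronic energy at ωB97M-V/def2-TZVP//B3LYP-D3(BJ)/def2-SVP in the gas phase. Going from B3LYP-D3(BJ)/def2-SVP to ωB97M-V/def2-TZVP//B3LYP-D3(BJ)/def2-SVP, in electronic energy in the gas phase, lowers the barrier, counted from the minimum at the reactant end of the path, by 2.2 kcal/mol.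

One level remains: ωB97X-D/def2-TZVP. Its single point gives the step a barrier that comes to 18.3 kcal/mol above the minimum at the reactant end of the path, in electronic energy at ωB97X-D/def2-TZVP//B3LYP-D3(BJ)/def2-SVP in the gas phase. The entry that closes my list is a reaction energy that comes to 11.9 kcal/mol between the minima at the two ends of the path, in electronic energy at ωB97X-D/def2-TZVP//B3LYP-D3(BJ)/def2-SVP in the gas phase.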